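The bonds to settle are those at the labelled atoms of this reaction: `CC(=O)OCc1cccc(-[n:7]2[n:1][c:3](C)[o:6][c:4]2=O)c1>>CC(=O)OCc1cccc([N-:7][N+:1]#[C:3]C)c1.O=[C:4]=[O:6]`. As drawn, from left to right, this step is a loss of carbon dioxide from a 1,3,4-oxadiazol-2(3H)-one to a nitrile imine.

C3-O6 and N7-C4 are the two bonds that break. No two atoms that stand apart in the reactant become bonded, and the rest of the change lies in bond orders. C3-N1 rises from the double bond drawn in the ring to a triple bond. C4-O6 rises from a single bond to a double bond. N1 and N7 are bonded to each other on both sides of the arrow.

The reactant `CC(=O)OCc1cccc(-[n:7]2[n:1][c:3](C)[o:6][c:4]2=O)c1` carries a five-membered ring. Going round it, N7 is bonded to N1, N1 to C3, C3 to O6, O6 to C4, and C4 back to N7. C4 also holds a carbonyl oxygen outside the ring. C3 carries a methyl group. N7 carries a benzene ring, and at the meta position of that ring stands a methylene group linked through oxygen to an acetyl group, which makes an acetate ester. None of the bonds of the ester group changes in this step.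

In the product `C[C:3]#[N+:1][N-:7]c1cccc(COC(C)=O)c1` the five-membered ring is gone. C3 now bears the methyl group and a triple bond to N1, N1 bears a formal positive charge, and N7 bears a formal negative charge and the benzene ring. The other product, `O=[C:4]=[O:6]`, is carbon dioxide: C4 bears O6 and the former carbonyl oxygen, each by a double bond.

Gas phase, electronic energies, barriers from the reactant at its lowest located minimum; the geometries come from B3LYP-D3(BJ)/def2-SVP. +5.6 kcal/mol: by so much this step's barrier moves from B3LYP-D3(BJ)/def2-SVP, 53.3 kcal/mol, to ωB97M-V/def2-TZVP, 58.9 kcal/mol. The 54 steps of its class computed alike show +5.6 kcal/mol in the median for that change, eight of ten between +5.1 kcal/mol and +6.7 kcal/mol: this step lies inside that span. What to allow for on a next step of this class computed alike: 1.1 kcal/mol around the barrier at B3LYP-D3(BJ)/def2-SVP with the class's median added, as in eight of ten or more of these steps. For this step too the sum came within the allowance: 58.9 kcal/mol, 0.0 kcal/mol from its barrier at ωB97M-V/def2-TZVP; with nothing added the two barriers lie 5.6 kcal/mol apart; this step is itself among the 54 steps counted.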